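Look at the drawing with me: `Clc1ccc([C:3]#[N+:9][S-:4])cc1.O=C[CH:1]=[CH2:2]>>O=C[C@@H:1]1[C:3](c2ccc(Cl)cc2)=[N:9][S:4][CH2:2]1`. What sits on the reacting atoms? In the first partner, C3 carries a benzene ring with a chlorine para to it. That same carbon is joined by a triple bond to N9, which bears a formal plus charge, and N9 is joined to S4, which bears a formal minus charge. So you have a chain of three atoms, C3, N9 and S4, with the aryl group on one end and a sulfur with no further substituent on the other. The second partner is `[CH2:2]=[CH:1]C=O`, and its alkene has two ends. C1 carries one hydrogen and the formyl group. C2 is a methylene end, with two hydrogens and nothing else.

What has to happen? Turn to the product, `O=C[C@H:1]1[CH2:2][S:4][N:9]=[C:3]1c1ccc(Cl)cc1`, which holds a five-membered ring. Walk around it: from C1 you reach C3, then N9, then S4, then C2, and so back to C1. The chain and the alkene have been joined at both ends. Which bonds are new? Two bonds form: C3-C1 and S4-C2. C1-C2 drops to a single bond. C3-N9, a triple bond in the reactant, is a double bond in the product, and the formal charges on N9 and S4 are gone from the drawing. The formyl group stays on C1 and the chlorophenyl ring stays on C3, so these two groups stand on neighbouring ring atoms. C1 now bears four different groups, and the drawing gives it a definite configuration. At the saddle point of this step the formyl group's C=O is s-trans to the reacting C1-C2 double bond.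

How high is the barrier to this step? Energies are electronic, at B3LYP-D3(BJ)/def2-SVP; the barrier is counted from the complex of the two partners; each number in a solvent rests on single points at the gas-phase geometries and is set against the gas phase; 0.5 kcal/mol or less counts as about the same. For this step the calculation finds a barrier of 9.0 kcal/mol in the gas phase. In the conductor-like model acetonitrile raises the barrier by 1.0 kcal/mol and toluene raises it by 0.5 kcal/mol: the second counts as about the same as in the gas phase. In SMD acetonitrile raises the barrier by 1.2 kcal/mol and toluene raises it by 1.0 kcal/mol. The conductor-like model and SMD lie within 0.5 kcal/mol of each other in the barrier, for each solvent. By charge is meant the IAO charge. The labelled atoms are C1 and C2 of the alkene and C3, N9 and S4 of the chain: C3-C1 and S4-C2 form, C3-N9 drops to a double bond and C1-C2 drops to a single bond. At the transition state the labelled atoms bear 0.19 e more charge, signs aside, than at the reactant end of the path. In every 100 steps computed alike whose labelled atoms bear over 0.10 e more charge, signs aside, at the transition state, acetonitrile in the conductor-like model lowers the barrier in 64, raises it in 16 and leaves it about the same in 20: this step belongs to the 16 with the higher barrier; in SMD acetonitrile raises this step's barrier.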